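`CN(C)C/[C:4](C)=[O+:3]\[O-:2]`

Both reactions start from the same reacting unit: a carbon C4 doubly bonded to a positively charged oxygen O3, which in turn carries the negatively charged terminal oxygen O2. In both, C4 also bears a methyl group and an aminomethyl arm, and both close this unit to a ring of two oxygens and one carbon. The new bond is C4-O2, and at the transition state the reacting atoms form a ring of three atoms. For the (dimethylamino)methyl member the step is `CN(C)C/[C:4](C)=[O+:3]\[O-:2]>>CN(C)C[C:4]1(C)[O:2][O:3]1`, and for the (ethyl(methyl)amino)methyl member it is `CCN(C)C/[C:4](C)=[O+:3]\[O-:2]>>CCN(C)C[C:4]1(C)[O:2][O:3]1`.

What is changed is the group on C4, an atom that receives the new bond. The change itself lies further out within that group. A methylene carbon joins C4 to the nitrogen, and on that nitrogen one methyl group of `C/[C:4](CN(C)C)=[O+:3]/[O-:2]` is replaced by an ethyl group in `CCN(C)C/[C:4](C)=[O+:3]\[O-:2]`. The two reactants are drawn with the same arrangement about the double bond between C4 and O3.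

Several questions are open. How high is each barrier? How close has O2 come to C4 at the saddle point of each member? Where does each step end in energy?

The energies need a convention: what follows is electronic energy at ωB97M-V/def2-TZVP on geometries from B3LYP-D3(BJ)/def2-SVP in the gas phase wherever nothing else is named, with each barrier counted from the minimum at the reactant end of the path. As for the barriers, from the (ethyl(methyl)amino)methyl member to the (dimethylamino)methyl member the barrier in electronic energy above the minimum at the reactant end of the path at ωB97M-V/def2-TZVP//B3LYP-D3(BJ)/def2-SVP in the gas phase goes up by 1.4 kcal/mol, from 18.1 kcal/mol to 19.5 kcal/mol.

The next thing to look at is the closing bond at each transition state. One definition is needed for this: bond orders are Wiberg bond orders in the IAO basis, at B3LYP-D3(BJ)/def2-SVP. For the contact between the terminal oxygen and the carbon, the two members are about the same in the C4-O2 distance and the share of its change in bond order that C4-O2 has made, all at the transition state. On the place of the saddle point along the path, the transition state is early in both members.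

Then the end of the step, the three-membered product ring: the reaction energy in electronic energy between the minima at the two ends of the path at ωB97M-V/def2-TZVP//B3LYP-D3(BJ)/def2-SVP in the gas phase for the (ethyl(methyl)amino)methyl member, -23.8 kcal/mol, and that for the (dimethylamino)methyl member, -24.2 kcal/mol, are about the same.

The barriers are also available on the energy surface on which the geometries were optimised. There the computation yields a barrier for the (dimethylamino)methyl member of 21.3 kcal/mol in electronic energy above the minimum at the reactant end of the path at B3LYP-D3(BJ)/def2-SVP in the gas phase. Its ethyl-bearing counterpart has a barrier for the (ethyl(methyl)amino)methyl member of 21.4 kcal/mol in electronic energy above the minimum at the reactant end of the path at B3LYP-D3(BJ)/def2-SVP in the gas phase.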